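What has to be made and broken in the step `N[C:1]([C:3](=[O:8])[OH:5])=[C:6](N)N>>N[C:1](=[C:3]=[O:8])[C:6](N)(N)[OH:5]`?

The bond to make is C6-O5, and the bond to break is C3-O5. In this step a carbon-oxygen bond forms, a carbon-oxygen bond breaks, a carbon-carbon single bond becomes a double bond and a carbon-carbon double bond becomes a single bond; the steps of its class, steps that start from one molecule, taken from two public data sets and computed anew, all share this pattern of bonds between the same elements. Membership goes by the changing bonds and by which of them share an atom, not by what else the molecule bears; the largest member has 10 non-hydrogen atoms.

The reactant, `N[C:6](N)=[C:1](N)[C:3](=[O:8])[OH:5]`, is an alkene with a carboxylic acid group on one of its two carbons. Its carbon-carbon double bond joins C1 and C6. C1 bears one amino group and the acid carbon C3, while C6 bears two amino groups. C3 carries the doubly bonded oxygen O8 and the hydroxyl oxygen O5. In this drawing O5 stands three bonds from C6, along the path through C3 and C1. The two ends of the new bond belong to the same molecule, and the reactant and the product are isomers.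

In the product, `N[C:1](=[C:3]=[O:8])[C:6](N)(N)[OH:5]`, C6-O5 is the new bond and C3-O5 is lost. C1-C6 drops to a single bond, and C3-C1 rises to a double bond. C6 now bears a hydroxyl group beside its two amino groups, and C3 bears two double bonds, one to C1 and one to O8, as the central carbon of a ketene. At the saddle point C1, C3, O5 and C6 make up a ring of four atoms, with O8 outside it.

Both barriers count from the minimum at the reactant end of the path, at B3LYP-D3(BJ)/def2-SVP in the gas phase, with geometries and harmonic frequencies of that level; in this class one molecule passes through the saddle point. No vibration is ever at rest; what all of them keep at absolute zero is the zero-point energy, and its change enters the barrier. For this step the calculation gives 60.2 kcal/mol in electronic energy and 57.4 kcal/mol with zero-point energy: its correction is -2.8 kcal/mol. Over 284 counted steps of the class: a median correction of -2.5 kcal/mol, -3.2 kcal/mol to -1.6 kcal/mol for four in five; this step's correction lies inside that range. To estimate a further step of this class, take 2.5 kcal/mol off its electronic barrier and expect to be within 0.9 kcal/mol, as for at least four in five counted steps. Here: 57.7 kcal/mol with the median correction, 57.4 kcal/mol by the calculation: 0.3 kcal/mol apart, inside the margin.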